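A: How high is the barrier of this step, and how much does the number depend on the level of theory?

B: Two bonds have to be made in `C[C:6]#[N+:8][N-:2]c1ccccc1.Br[C:9]#[CH:3]>>C[c:6]1[n:8][n:2](-c2ccccc2)[c:9](Br)[cH:3]1`: C6-C3 and N2-C9. No bond is drawn as breaking outright: C6-N8 and C3-C9 stand as triple bonds on the left and as ring bonds on the right. C6 carries the methyl group, N2 the phenyl group, C9 the bromine and C3 its hydrogen. On the right, the five atoms C6, N8, N2, C9 and C3 make up one ring.

As drawn, from left to right, this step is a 1,3-dipolar cycloaddition of a nitrile imine to an alkyne.

The saddle point and the minima on both sides were optimised at B3LYP-D3(BJ)/def2-SVP, and every other level is a single point on those geometries. So two questions are open. How high is the barrier to making C6-C3 and N2-C9? And how far does that number shift from one level to another on the same structures?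

The setting, unless another is named: electronic energy, B3LYP-D3(BJ)/def2-SVP, the gas phase, with a barrier measured from the separated molecules.

Take the shifts one at a time, each counted from the geometry's own level. With the basis set as the one change, from B3LYP-D3(BJ)/def2-SVP to B3LYP-D3(BJ)/6-31G(d)//B3LYP-D3(BJ)/def2-SVP the barrier, counted from the separated molecules, falls by 1.5 kcal/mol; both barriers are in electronic energy in the gas phase. The dispersion term has a line of its own: at B3LYP-D3(BJ)/def2-SVP, in electronic energy, the D3(BJ) dispersion term lowers the barrier, counted from the separated molecules, by 7.2 kcal/mol. Leaving out that term and changing the basis set in one move, from B3LYP-D3(BJ)/def2-SVP to B3LYP/6-31G(d)//B3LYP-D3(BJ)/def2-SVP the barrier, counted from the separated molecules, rises by 5.7 kcal/mol; both barriers are in electronic energy in the gas phase. Another functional with another basis set comes next, and from B3LYP-D3(BJ)/def2-SVP to ωB97M-V/def2-TZVP//B3LYP-D3(BJ)/def2-SVP the barrier, counted from the separated molecules, rises by 3.5 kcal/mol; both barriers are in electronic energy in the gas phase. The final level carries that same basis set, and from B3LYP-D3(BJ)/def2-SVP to ωB97X-D/def2-TZVP//B3LYP-D3(BJ)/def2-SVP the barrier, counted from the separated molecules, rises by 5.3 kcal/mol; both barriers are in electronic energy in the gas phase.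

Now the barriers themselves, in the same sequence. The step has a 3.6 kcal/mol barrier in electronic energy above the separated molecules at B3LYP-D3(BJ)/def2-SVP in the gas phase. Its companion on the other basis set carries a 2.1 kcal/mol barrier in electronic energy above the separated molecules at B3LYP-D3(BJ)/6-31G(d)//B3LYP-D3(BJ)/def2-SVP in the gas phase. Leaving out the dispersion term, the calculation finds a 10.8 kcal/mol barrier in electronic energy above the separated molecules at B3LYP/def2-SVP//B3LYP-D3(BJ)/def2-SVP in the gas phase. The change of basis set there yields a 9.3 kcal/mol barrier in electronic energy above the separated molecules at B3LYP/6-31G(d)//B3LYP-D3(BJ)/def2-SVP in the gas phase. The next functional shows a 7.1 kcal/mol barrier in electronic energy above the separated molecules at ωB97M-V/def2-TZVP//B3LYP-D3(BJ)/def2-SVP in the gas phase. The final level shows an 8.9 kcal/mol barrier in electronic energy above the separated molecules at ωB97X-D/def2-TZVP//B3LYP-D3(BJ)/def2-SVP in the gas phase.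

What about the other end of the path, the ring with bromine on C9 and the phenyl group on N2? The geometry's own level places it at a -109.1 kcal/mol reaction energy in electronic energy between the separate, relaxed molecules of the two sides at B3LYP-D3(BJ)/def2-SVP in the gas phase. The other basis set brings a -111.8 kcal/mol reaction energy in electronic energy between the separate, relaxed molecules of the two sides at B3LYP-D3(BJ)/6-31G(d)//B3LYP-D3(BJ)/def2-SVP in the gas phase. Leaving out the dispersion term, the step has a -101.3 kcal/mol reaction energy in electronic energy between the separate, relaxed molecules of the two sides at B3LYP/def2-SVP//B3LYP-D3(BJ)/def2-SVP in the gas phase. The change of basis set there yields a -103.9 kcal/mol reaction energy in electronic energy between the separate, relaxed molecules of the two sides at B3LYP/6-31G(d)//B3LYP-D3(BJ)/def2-SVP in the gas phase. The next functional shows a -112.1 kcal/mol reaction energy in electronic energy between the separate, relaxed molecules of the two sides at ωB97M-V/def2-TZVP//B3LYP-D3(BJ)/def2-SVP in the gas phase. The final level shows a -110.1 kcal/mol reaction energy in electronic energy between the separate, relaxed molecules of the two sides at ωB97X-D/def2-TZVP//B3LYP-D3(BJ)/def2-SVP in the gas phase.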